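Which bonds have to be made and broken is read from the labelled reaction `O=[C:3]1[CH2:9][C:8](C2CCCC2)=[CH:4][CH2:2][O:1]1>>O=[C:3]=[O:1].C1CCC([C:8](=[CH2:9])[CH:4]=[CH2:2])C1`. The step drawn here, read from left to right, is a retro-hetero-Diels-Alder loss of carbon dioxide from a 3,6-dihydro-2-pyranone to a diene. Two bonds of the ring break, C9-C3 and C2-O1, and no bond forms between atoms that were apart. The reactant `O=[C:3]1[CH2:9][C:8](C2CCCC2)=[CH:4][CH2:2][O:1]1` is a six-membered ring of five carbons and one oxygen, with the ring atoms in the sequence O1, C3, C9, C8, C4, C2. C3 is the carbonyl carbon of a cyclic ester: it carries an oxygen outside the ring by a double bond and is singly bonded to the ring oxygen O1 and to C9. C9 is a methylene group between C3 and C8. C8 bears a cyclopentyl group and is joined to C4 by the one carbon-carbon double bond of the ring. C4 carries one hydrogen, and C2 is a methylene group linking C4 to O1. The cyclopentyl group is attached to C8 through a single bond, and none of its own bonds changes. In the products, O1-C3 rises to a double bond, and C3 now stands between two doubly bonded oxygens in carbon dioxide, `O=C=O`. The four remaining reacting carbons make up the diene `[CH2:2]=[CH:4][C:8](=[CH2:9])C1CCCC1`: C9-C8 and C4-C2 each rise to a double bond, and C8-C4 drops to a single bond. C9 and C2 are now methylene ends of the chain, and C8 still bears the cyclopentyl group. Both barriers are electronic energies in the gas phase, counted from the reactant at its lowest located minimum, on geometries from B3LYP-D3(BJ)/def2-SVP. Between M06-2X/def2-TZVP and ωB97M-V/def2-TZVP this step's barrier moves by -1.5 kcal/mol: from 44.7 kcal/mol to 43.2 kcal/mol. Among the 476 steps of its class computed alike the median move is -1.4 kcal/mol; between -1.8 kcal/mol and -0.9 kcal/mol lie eight of ten: this step lies inside that span. In eight of ten or more of these steps the class's median, added to the barrier at M06-2X/def2-TZVP, gave the barrier at ωB97M-V/def2-TZVP to within 0.5 kcal/mol: on a next step of the class computed alike allow for that much. For this step too the sum came within the allowance: 43.3 kcal/mol, 0.1 kcal/mol from its barrier at ωB97M-V/def2-TZVP.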